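Could you walk me through this step, bond by bond: `O=[N+]([O-])c1ccc(-[c:1]2[o:7][c:2](=O)[s:3][n:5]2)cc1>>O=[C:2]=[O:7].O=[N+]([O-])c1ccc([C:1]#[N+:5][S-:3])cc1`?

Two bonds break, C1-O7 and S3-C2. The step drawn here, read from left to right, is a loss of carbon dioxide from a 1,3,4-oxathiazol-2-one to a nitrile sulfide.

Start with the left side, the reactant `O=[c:2]1[o:7][c:1](-c2ccc([N+](=O)[O-])cc2)[n:5][s:3]1`. It is a five-membered ring built from two carbons, one oxygen, one sulfur and one nitrogen. Going round it, C1 is bonded to O7, O7 to C2, C2 to S3, S3 to N5, and N5 back to C1. C2 carries a carbonyl oxygen outside the ring, joined by a double bond. C1 carries the aryl group, a benzene ring with a nitro group para to the point of attachment.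

The right side holds two separate molecules. One is carbon dioxide, `O=[C:2]=[O:7]`, in which C2 stands between O7 and the former carbonyl oxygen, joined to each by a double bond. The other is the nitrile sulfide `O=[N+]([O-])c1ccc([C:1]#[N+:5][S-:3])cc1`, an open chain running from the aryl group through C1 and N5 to S3.

Breaking C1-O7 and S3-C2 cuts the ring into these two fragments: C2 with its two oxygens, and C1 with N5 and S3. C2-O7 rises to a double bond, where the ring has it drawn as single. C1-N5 is drawn as a triple bond on the product side. There N5 bears a formal positive charge and S3 a formal negative charge. C1 has two partners, the aryl carbon and N5, and S3 has N5 as its one partner.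

The geometries come from B3LYP-D3(BJ)/def2-SVP and stay the same at both levels; the comparison is of electronic energies in the gas phase; reaction energies are differences between the separate, relaxed molecules of the two sides. This step's reaction energy reads 9.7 kcal/mol at B3LYP/def2-SVP and 14.5 kcal/mol at B3LYP-D3(BJ)/def2-SVP: a shift of +4.8 kcal/mol. Among the 261 steps counted for this class, the median shift is +4.8 kcal/mol and eight of ten fall between +4.5 kcal/mol and +5.3 kcal/mol; among those counted, this step lies inside that span. Given a further step of the class, the estimate of the reaction energy at B3LYP-D3(BJ)/def2-SVP is the value at B3LYP/def2-SVP plus 4.8 kcal/mol, allowing 0.5 kcal/mol (how far that span reaches from its median); such a margin covers the move from one level to the other and says nothing of the error left at the second. Worked on this step, 9.7 kcal/mol plus 4.8 kcal/mol makes 14.5 kcal/mol: the value at B3LYP-D3(BJ)/def2-SVP, to the tenth.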